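Let us begin with what stands on the board. Here is the azide, `N#CC[N:3]=[N+:4]=[N-:5]`: N3 carries the cyanomethyl group, with the cyano group one carbon away from it, N4 sits in the middle, and N5 at the far end carries no substituent at all. Here is the alkene, `C1C[CH:1]=[C:6](C2OCCO2)C1`, a five-membered carbocycle. Its double bond joins C1 and C6. C1 bears one hydrogen and one ring carbon. C6 bears one ring carbon and the acetal carbon of a dioxolane ring, and it has no hydrogen.

We have two unlike ends on the azide and two unlike ends on the alkene, so there is a fork. One way we call path 1: `N#CC[N:3]=[N+:4]=[N-:5].C1C[CH:1]=[C:6](C2OCCO2)C1>>N#CC[N:3]1[N:4]=[N:5][C@:6]2(C3OCCO3)CCC[C@H:1]12`. Here N3-C1 forms and N5-C6 forms. The other way we call path 2: `N#CC[N:3]=[N+:4]=[N-:5].C1C[CH:1]=[C:6](C2OCCO2)C1>>N#CC[N:3]1[N:4]=[N:5][C@H:1]2CCC[C@@:6]12C1OCCO1`. Here N3-C6 forms and N5-C1 forms. Each product has a new five-membered ring holding three nitrogens and two carbons, fused to the carbocycle. In each, C1-C6 and N3-N4 drop to single bonds. The products differ in where the two groups end up. Path 1 puts N3 on the carbon with the hydrogen, while path 2 puts N3 on C6, and the nitrogen with the cyanomethyl group then neighbours the carbon with the dioxolane ring.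

What should we anticipate from these drawings alone? The forecaster reasoned that the alkene would be only weakly polarized. It thought that the electronic bias would lean toward path 2 but would be small. The forecaster argued that in path 2 the cyanomethyl group on N3 and the dioxolane ring on C6 would be forced toward one another at the forming bond. It reasoned that path 1 would spare the transition state this, with C6 meeting the bare N5 and N3 meeting the carbon that bears a hydrogen. The forecaster judged that this effect would outweigh the electronic bias. The forecaster expected that path 1 would have the lower barrier and guessed a size for the gap below path 2.

Here the level is ωB97M-V/def2-TZVP//B3LYP-D3(BJ)/def2-SVP in the gas phase, energies are told in electronic energy and a barrier is measured from the separated molecules, save where something else is named. The blind forecast that path 1 would have the lower barrier does not hold: the barrier in electronic energy above the separated molecules at ωB97M-V/def2-TZVP//B3LYP-D3(BJ)/def2-SVP in the gas phase on path 1, 15.7 kcal/mol, is higher than that on path 2, 13.0 kcal/mol. As for the size of the gap, the blind forecast of 1.5 kcal/mol for the gap by which path 1 would lie below the other, both barriers taken in electronic energy above the separated molecules at ωB97M-V/def2-TZVP//B3LYP-D3(BJ)/def2-SVP in the gas phase, came out 4.2 kcal/mol too large.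

Now we follow each path to its saddle point. At each saddle point the reacting atoms form a ring of five atoms. On path 1 the optimised structure has lengths of 2.24 Å for N3-C1 and 2.16 Å for N5-C6 at the transition state of path 1. On path 2 the calculation has lengths of 2.23 Å for N3-C6 and 2.14 Å for N5-C1 at the transition state of path 2. Those are the pairs we wrote down at the fork. For the next question, the bond orders are of Wiberg's kind, in the IAO basis, at B3LYP-D3(BJ)/def2-SVP. How far have the forming bonds come? The mean share of their change in bond order that the two forming bonds have made at the transition state of path 1, 31%, and that at the transition state of path 2, 32%, are about the same. And the balance between the two forming bonds of each path? Path 1 has a synchronicity of 0.93 at the transition state of path 1, and path 2 has a synchronicity of 0.88 at the transition state of path 2. The transition state is early in both paths.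

Now we set the two barriers side by side. The barrier in electronic energy above the separated molecules at ωB97M-V/def2-TZVP//B3LYP-D3(BJ)/def2-SVP in the gas phase of path 2 lies 2.7 kcal/mol below that of path 1. Path 2 is favoured over path 1, of the paths computed.

What about the product side of each path? The reaction energy in electronic energy between the separate, relaxed molecules of the two sides at ωB97M-V/def2-TZVP//B3LYP-D3(BJ)/def2-SVP in the gas phase on path 1, -39.6 kcal/mol, and that on path 2, -40.5 kcal/mol, are about the same.

One more pair of barriers stands on the board. The barrier in electronic energy above the separated molecules at B3LYP-D3(BJ)/def2-SVP in the gas phase on path 1, 8.7 kcal/mol, is higher than that on path 2, 5.5 kcal/mol.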